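How high is the barrier when the substrate meets the allyl bromide, and how close did a forecast from the structures alone come?

Let us begin with what the forecaster could see and what it could not. It could see the structures and the bonds that change, and it could see no number of the calculation. The drawn step is `C1(CCC[C@@]21CC[N:9]([C@@]21C(Nc2c1cccc2C(C)C)=O)C)=O.C=C[CH2:1][Br:6]>>C=C[CH2:1][N@+:9]1(C)CC[C@]2(CCCC2=O)[C@]12C(=O)Nc1c(C(C)C)cccc12.[Br-:6]`. N9 is the ring nitrogen that bears the methyl group in the substrate, and C1 is the carbon bonded to Br6 in the allyl bromide. N9-C1 forms and C1-Br6 breaks.

As drawn, the step is a substitution of halide by a tertiary amine.

The forecaster reasoned that turning two neutral partners into an ammonium cation and a bromide anion would cost energy. It expected the vinyl group beside C1 to ease the barrier through overlap with the bonds at C1. The forecaster also thought bromide a good leaving group. It argued that the lactam group might offset some of the cost of separating charge if it could reach the departing bromide.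

The forecaster reasoned that the quaternary spiro carbon on N9 and the second such centre beside it would make the approach to C1 difficult. It expected this to raise the barrier. The forecaster concluded that the barrier would come from a balance of these effects. It expected the same obstacle to keep the forming N9-C1 bond long at the saddle point. The forecaster pictured C1-Br6 stretched well beyond its normal length there.

So what does the calculation say?

Both geometries and energies rest on OrbMol v2 (a neural network potential).

Throughout, barriers start from the partners' complex, as gas-phase electronic energy, unless said otherwise.

For this step the computation shows a 30.3 kcal/mol barrier. The blind guess of 21.0 kcal/mol for the barrier ended up 9.3 kcal/mol too low. The path began from a single starting conformer.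

Now we can look at the saddle point itself, bond by bond. Charges and Wiberg bond orders come from GFN2-xTB. The two changing bonds there carry an N9-C1 bond order of 0.43 at the saddle and a C1-Br6 bond order of 0.37.

Next come the distances, and the new bond is the natural place to begin. The product has an N9-C1 length of 1.53 Å at the end of the path, and the saddle point has N9-C1 of length 1.92 Å at the saddle. The guess of 2.12 Å for N9-C1 proved 0.20 Å too long.

Then we turn to the bond to bromine. The optimised structures give C1-Br6 at 1.96 Å at the path's start and a C1-Br6 distance of 2.65 Å at the transition state. The forecast of 2.50 Å for C1-Br6 lay 0.15 Å too short. The potential was fitted to ωB97M-V/def2-TZVPD.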